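Start with what stands on the reacting atoms. In `O=c1o[cH:3][cH:7][cH:6][cH:8]1` the ring oxygen sits on C3, and C8 stands next to the ring carbonyl carbon. In `CC(=O)O[CH:1]=[CH2:2]` the acetate oxygen sits on C1, while C2 is a methylene end that carries hydrogens alone. The step as drawn is `O=c1o[cH:3][cH:7][cH:6][cH:8]1.CC(=O)O[CH:1]=[CH2:2]>>CC(=O)O[C@@H:1]1[C@@H:3]2OC(=O)[C@@H:8]([CH:6]=[CH:7]2)[CH2:2]1`. As drawn, from left to right, this step is a Diels-Alder reaction of a 2-pyrone with an alkene. C8-C2 forms, and C3-C1 forms in the same step. C6-C7 rises to a double bond. C8-C6 drops to a single bond, C7-C3 drops to a single bond, and C2-C1 drops to a single bond.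

What has to be known about the barrier of this one saddle point? Which kind of energy is meant, and counted from where? A number means nothing until that is fixed: barriers are counted from the separated molecules; unless something else is named they are given in electronic energy, in the gas phase, at ωB97M-V/def2-TZVP//B3LYP-D3(BJ)/def2-SVP. On that convention the calculation gives a 21.6 kcal/mol barrier in electronic energy above the separated molecules at ωB97M-V/def2-TZVP//B3LYP-D3(BJ)/def2-SVP in the gas phase.

Is electronic energy enough? What do the vibrational ground states do to the count? The saddle point shows a 23.1 kcal/mol barrier in electronic energy with zero-point energy above the separated molecules at ωB97M-V/def2-TZVP//B3LYP-D3(BJ)/def2-SVP in the gas phase. Next comes a 22.3 kcal/mol barrier in enthalpy above the separated molecules at ωB97M-V/def2-TZVP//B3LYP-D3(BJ)/def2-SVP in the gas phase. Free energy is the kind that remains, and here the step has a 36.7 kcal/mol barrier in free energy (harmonic, 1 atm) above the separated molecules at ωB97M-V/def2-TZVP//B3LYP-D3(BJ)/def2-SVP in the gas phase.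

How are the soft vibrations handled in that count? The treatment of low modes after Grimme places the entropy of each vibration between that of a harmonic oscillator and that of a free rotor, the closer to the rotor the softer the vibration, while zero-point energy and enthalpy stay harmonic. Under that treatment the step has a 37.3 kcal/mol barrier in free energy (low modes after Grimme, 1 atm) above the separated molecules at ωB97M-V/def2-TZVP//B3LYP-D3(BJ)/def2-SVP in the gas phase.

What about the standard state? Once it is changed, the harmonic count becomes a 34.8 kcal/mol barrier in free energy (harmonic, 1 M) above the separated molecules at ωB97M-V/def2-TZVP//B3LYP-D3(BJ)/def2-SVP in the gas phase. The count with low modes after Grimme becomes a 35.4 kcal/mol barrier in free energy (low modes after Grimme, 1 M) above the separated molecules at ωB97M-V/def2-TZVP//B3LYP-D3(BJ)/def2-SVP in the gas phase.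

All of these start from the separated molecules. Does the count have to start there? The two molecules also form a complex, and the saddle point shows a 29.0 kcal/mol barrier in electronic energy above the complex of the two partners at ωB97M-V/def2-TZVP//B3LYP-D3(BJ)/def2-SVP in the gas phase. Taken from the same complex, the free-energy count with low modes after Grimme is a 31.5 kcal/mol barrier in free energy (low modes after Grimme, 1 M) above the complex of the two partners at ωB97M-V/def2-TZVP//B3LYP-D3(BJ)/def2-SVP in the gas phase.

How far apart do the two zeros lie? Counted from the complex of the two partners the barrier in electronic energy at B3LYP-D3(BJ)/def2-SVP in the gas phase is 9.9 kcal/mol higher than counted from the separated molecules. Keep basis-set superposition in mind: with a double-zeta basis, partners that sit close use each other's basis functions, so the complex and the saddle point both come out a few kcal/mol too low relative to the separated molecules.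

Where does the step lead? The path has a reaction energy of -24.2 kcal/mol in electronic energy between the minima at the two ends of the path at ωB97M-V/def2-TZVP//B3LYP-D3(BJ)/def2-SVP in the gas phase. The path shows a reaction energy of -16.5 kcal/mol in electronic energy between the minima at the two ends of the path at B3LYP-D3(BJ)/def2-SVP in the gas phase.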